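Which groups sit on the reacting atoms, and what do the structures show as drawn? The whole step reads `C=[C:1]1[O:6][C:3](=O)[C@@:2]1(C)c1ccccn1>>C=[C:1]=[C:2](C)c1ccccn1.O=[C:3]=[O:6]`.

The step drawn here, read from left to right, is a loss of carbon dioxide from a 4-alkylidene beta-lactone to an allene.

What does the reactant hold? The molecule `C=[C:1]1[O:6][C:3](=O)[C@@:2]1(C)c1ccccn1` is built on a four-membered lactone ring. Its ring atoms run C1, O6, C3, C2 and back to C1. C2 is the quaternary carbon of the ring. It bears a methyl group and a pyridyl group, attached through the pyridine carbon next to the ring nitrogen, and it is the one stereocentre of the molecule. C1 bears the exocyclic methylene group, joined by a double bond. O6 links C1 to the carbonyl carbon C3, whose other oxygen stands outside the ring.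

Which bonds change? Two bonds break, and they share no atom: C2-C3 breaks, and O6-C1 breaks. The two remaining ring bonds stay in place. C2-C1 rises to a double bond, and C3-O6 rises to a double bond. No bond forms between atoms that are unbonded in the reactant. The pyridine ring and the methyl group take no part in any of these changes as drawn.

What comes out? Two molecules do, `C=[C:1]=[C:2](C)c1ccccn1` and `O=[C:3]=[O:6]`. In the allene, C1 carries two double bonds, one to the methylene carbon and one to C2, and C2 bears its methyl and pyridyl groups and is no longer a stereocentre. In carbon dioxide, C3 carries two double bonds, one to O6 and one to the former carbonyl oxygen.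

Geometries from B3LYP-D3(BJ)/def2-SVP; on them electronic energies in the gas phase, barriers from the reactant at its lowest located minimum. The barrier of this step: 52.2 kcal/mol at M06-2X/def2-TZVP; 51.4 kcal/mol at ωB97M-V/def2-TZVP; the move, -0.8 kcal/mol. Its class, 39 steps computed alike, has a median of -1.1 kcal/mol for that change, with eight of ten from -1.4 kcal/mol to -0.8 kcal/mol: this step lies at the upper edge of that span. The barrier at M06-2X/def2-TZVP with the class's median added came within 0.3 kcal/mol of the barrier at ωB97M-V/def2-TZVP in eight of ten or more of these steps: allow for as much on a next step of the class. For this step the sum is 51.1 kcal/mol and the barrier at ωB97M-V/def2-TZVP 51.4 kcal/mol: 0.3 kcal/mol apart, within the allowance; taken as it is, the barrier at M06-2X/def2-TZVP misses that at ωB97M-V/def2-TZVP by 0.8 kcal/mol; this step is one of the 39 steps counted.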